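In methanimine, `[NH:3]=[CH2:4]`, the reacting atoms N3 and C4 carry only hydrogens, one on N3 and two on C4. The second molecule, `C=[C:9](N(C)N)[NH2:2]`, is an ethene with two nitrogen groups on the same carbon, C9: the amino nitrogen N2, which bears two hydrogens, and a nitrogen that carries a methyl group and an amino group. The other end of its double bond is a terminal methylene group. The step gives `C=[C:9](N(C)N)[CH2:4][NH:3][NH2:2]`. The class of this step gathers steps that start from two molecules, drawn from a public data set and recomputed alike, in each of which, as here, a carbon-carbon bond forms, a nitrogen-nitrogen bond forms, a carbon-nitrogen bond breaks and a carbon-nitrogen double bond becomes a single bond. Membership goes by the changing bonds and by which of them share an atom, not by what else the molecules bear; the largest member has 10 non-hydrogen atoms. The imine contributes its carbon-nitrogen double bond and the ethene its C9-N2 single bond. Two bonds form and one breaks. The new C4-C9 bond joins the imine carbon to the carbon that held N2. The new N3-N2 bond joins the imine nitrogen to that same amino nitrogen. C9-N2 breaks, and C4-N3 drops to a single bond. At the saddle point C4, N3, N2 and C9 form a ring of four atoms. In the product C9 bears the methylene group C4 in place of N2, C4 is bonded to N3, and N3 bears one hydrogen and the amino nitrogen N2 as a hydrazine unit. The geometries come from B3LYP-D3(BJ)/def2-SVP; the barriers, electronic energies in the gas phase, count from the separated molecules. Between B3LYP/def2-SVP and B3LYP-D3(BJ)/def2-SVP this step's barrier moves by -5.9 kcal/mol: from 87.6 kcal/mol to 81.7 kcal/mol. Over 44 steps of the class, computed alike, that change has a median of -6.6 kcal/mol; its middle eight tenths run from -7.7 kcal/mol to -5.5 kcal/mol: this step lies inside that span. Take the barrier at B3LYP/def2-SVP of a next step computed alike and add the median of its class; the barrier at B3LYP-D3(BJ)/def2-SVP should lie within 1.1 kcal/mol of that: in the class itself that held for eight of ten or more of the steps. On this step itself the barrier at B3LYP/def2-SVP lies 5.9 kcal/mol from the one at B3LYP-D3(BJ)/def2-SVP; the median added brings it to 81.0 kcal/mol, 0.7 kcal/mol away: within the allowance. This step is one of the 44 steps counted.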